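In the reaction as drawn, `s1c(nc2c1cc(cc2Cn1c(cc(C(=O)O)n1)C)[C:7](C)=[CH2:5])N1CCC=CC1.C[C:1](C)C>>C[C:1]([CH2:5][C:7](C)c1cc(Cn2nc(C(O)=O)cc2C)c2c(c1)sc(n2)N1CC=CCC1)(C)C`, C7 bears a methyl group and the fused ring system, while C5 is a bare methylene carbon with two hydrogens on it. C1 is the radical carbon of the tert-butyl radical and carries three methyl groups. The carboxylic acid group and the nitrogen rings hang on other atoms of the substrate, and none of them is bonded to C5 or C7. In kind, the step is an addition of a carbon radical at the unsubstituted end of a vinyl arene. One bond forms, C5-C1, and C5-C7 becomes a single bond in the product, which places the unpaired electron on C7. The methyl group and the ring system stay on C7, and C7 takes on no new neighbour. How far apart are C5 and C1 in the transition structure? And how much has the C5-C7 bond stretched there, set beside the two other pictures? In the reactant, the double bond shows a C5-C7 length of 1.33 Å at the path's reactant end. The transition state shows C5-C1 at 2.35 Å at the transition state, together with C5-C7 measuring 1.36 Å at the saddle. The product shows C5-C1 measuring 1.55 Å at the path's end, together with C5-C7 measuring 1.50 Å in the path's last minimum. How high is the climb to that transition state, and where does the step finish? The origin of both geometries and energies is OrbMol v2 (a neural network potential). For the energies that come next, the measure is gas-phase electronic energy, from the complex of the two partners. The substrate and the tert-butyl radical face a 5.5 kcal/mol barrier. The step as a whole has a reaction energy that comes to -27.1 kcal/mol between the two end minima. The start is one located arrangement of the partners, in one conformer, which need not be the lowest. The potential imitates ωB97M-V in def2-TZVPD.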